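`COC(=O)C[N+:4]([B-:1](F)(F)[CH2:3][CH:5]=[CH2:8])=[CH2:7]>>COC(=O)C[N:4]([B:1](F)F)[CH2:7][CH2:8][CH:5]=[CH2:3]`

`F[B-:1](F)([CH2:3][CH:5]=[CH2:8])[N+:4](C1CCC1)=[CH2:7]>>F[B:1](F)[N:4](C1CCC1)[CH2:7][CH2:8][CH:5]=[CH2:3]`

Taken from left to right as drawn, each of the two reactions is a transfer of the allyl group from boron to the imine carbon within the adduct of an allylborane with an imine, over a ring of six, giving an aminoborane.

One group on N4 is all that separates the two structures: the (methoxycarbonyl)methyl member has a methylene carrying a methyl ester there, the cyclobutyl member a four-membered carbon ring joined through one of its carbons. In each member the left-hand side is a single molecule with two formal charges. B1, formally negative, bears two fluorines, the allyl chain through C3, and N4; N4, formally positive, is double-bonded to the methylene carbon C7, and the allyl chain has its double bond at C8-C5. The right-hand side of each member is a single uncharged aminoborane, in which N4 bears B1 with its two fluorines, the changed group, and a butenyl chain through C7. The same bonds differ in both members: C8-C7 is a new bond and C3-B1 is lost. C5-C3 rises to a double bond, while C8-C5 and N4-C7 each drop to a single bond. The changed group stands on N4 on each side, bonded directly to an atom whose bonds change, with N4 between it and each of B1 and C7. In the (methoxycarbonyl)methyl member the ester function lies one carbon away from N4.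

The four numbers rest on the structures optimised at B3LYP-D3(BJ)/def2-SVP, on which the harmonic frequencies are computed at the same level; neither the level nor the medium changes: each number is a reaction energy at B3LYP-D3(BJ)/def2-SVP in the gas phase; either member's reaction energy is a difference between the reactant and the product, each at its lowest located minimum: right-hand side less left-hand side; reaction energies are ranked with their signs, the more negative being the lower, and not ranked at 1.0 kcal/mol or less apart; the conditions behind a free energy are an ideal gas at 1 atm for each molecule, and 298.15 K. The (methoxycarbonyl)methyl member has a reaction energy of -26.1 kcal/mol in electronic energy, the cyclobutyl member one of -22.3 kcal/mol: the (methoxycarbonyl)methyl member is lower in reaction energy by 3.8 kcal/mol. In free energy the reaction energy of the (methoxycarbonyl)methyl member is -24.7 kcal/mol and that of the cyclobutyl member -21.2 kcal/mol; the two differ by 3.5 kcal/mol, with the (methoxycarbonyl)methyl member the lower. The cyclobutyl member's reaction energy less the (methoxycarbonyl)methyl member's equals the energy of an exchange on paper, in which the cyclobutyl member's reaction runs forwards and the (methoxycarbonyl)methyl member's backwards. As the kind of energy changes, the (methoxycarbonyl)methyl member's reaction energy shifts by +1.4 kcal/mol, the cyclobutyl member's by +1.1 kcal/mol: the difference goes from +3.8 kcal/mol to +3.5 kcal/mol, a change of 0.3 kcal/mol. The count for this class covers 182 pairs built from 134 reactions: the median sizes are 1.7 kcal/mol for the shift of a reaction energy and 0.5 kcal/mol for the change of a difference; in eight pairs out of ten the change stays at 0.9 kcal/mol or less; a lower member is named in electronic energy in 102 pairs; in free energy that member stays lower in 87, gives way in none, and the call is too close in 15; the pairs counted for the class include this pair. Given a further pair from this class, take the difference as it stands in electronic energy and use that value in free energy: eight pairs out of ten stay within 0.9 kcal/mol; in 87 of the 102 ranked pairs the lower member stays the same; one reaction energy alone shifts by 1.7 kcal/mol in the median, at least double the 0.5 kcal/mol of a difference; what is measured is the change of the kind of energy, not the error of the harmonic treatment. In this pair the difference changes by 0.3 kcal/mol, within the rule's 0.9 kcal/mol; in electronic energy as in free energy, the lower reaction energy belongs to the (methoxycarbonyl)methyl member.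

How often such an estimate holds was counted on some computed cases of the class; for further cases it may hold less often.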